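Note to self, groups at the reacting atoms as drawn in `C[C:2](C)=[NH:6].[H]/N=[CH:1]\[NH:7]C>>[H]/N=[CH:1]\[NH:6][C:2](C)(C)[NH:7]C`: two methyl groups on C2, one hydrogen on N6, one hydrogen on C1, and on N7 a methyl group and a hydrogen. The steps of its class are taken from two public data sets and computed anew: those in which the same pattern of bonds between the same elements forms, breaks and changes in order.

The left-hand molecule is the imine of acetone: C2 is the imine carbon, double-bonded to N6, and its other two bonds go to the methyl groups. The other molecule is a formamidine with a methyl group on one nitrogen. Its central carbon is C1, which carries a hydrogen, a double bond to an unlabelled nitrogen with a hydrogen of its own, and a single bond to N7. N7 is the nitrogen with the methyl group. Both molecules are neutral as drawn, and neither contains a ring.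

Four bonds change among these four atoms. N7-C1 breaks, so N7 leaves the formamidine carbon. N7-C2 forms, so that same nitrogen ends up on the imine carbon. C1-N6 forms, so the imine nitrogen takes the place of N7 on C1. C2-N6 drops to a single bond. Every hydrogen stays on its atom. At the saddle point the reacting atoms C1, N6, C2 and N7 form a ring of four atoms.

The product is an open chain. C2 now bears two methyl groups, N6 and N7, with single bonds throughout, and N6 links C2 to C1. C1 keeps its hydrogen and its double bond to the unlabelled nitrogen.

On geometries from B3LYP-D3(BJ)/def2-SVP throughout: electronic energies in the gas phase, with barriers from the separated molecules. 58.6 kcal/mol at B3LYP/def2-SVP, 51.0 kcal/mol at B3LYP-D3(BJ)/def2-SVP: this step's barrier moves by -7.6 kcal/mol between the two. Among the 106 steps of its class computed alike the median move is -6.7 kcal/mol; between -8.1 kcal/mol and -5.1 kcal/mol lie eight of ten: this step lies inside that span. Add the class's median to a barrier at B3LYP/def2-SVP: in eight of ten or more of these steps the sum lay within 1.6 kcal/mol of the barrier at B3LYP-D3(BJ)/def2-SVP; on a next step of the class allow for as much. For this step the sum is 51.9 kcal/mol and the barrier at B3LYP-D3(BJ)/def2-SVP 51.0 kcal/mol: 0.9 kcal/mol apart, within the allowance; without the median added the miss is 7.6 kcal/mol; this step is one of the 106 steps counted.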